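`O=[S:8]1(=O)[CH2:4][CH:6]=[CH:10][C:3](c2ccoc2)=[CH:2][CH2:7]1`

Two methylene groups, C4 and C7, sit on the sulfur S8, which bears two oxo groups and closes a seven-membered ring. C4 has the alkene carbon C6 as its neighbour, and C6 is double-bonded to C10. C7 has the alkene carbon C2 as its neighbour, and C2 is double-bonded to C3. C3 carries a furan ring, attached through a ring carbon that does not touch the furan oxygen. The step as drawn is `O=[S:8]1(=O)[CH2:4][CH:6]=[CH:10][C:3](c2ccoc2)=[CH:2][CH2:7]1>>O=[S:8]=O.c1cc(/[C:3](=[CH:10]/[CH:6]=[CH2:4])[CH:2]=[CH2:7])co1`.

The step drawn here, read from left to right, is a cheletropic loss of sulfur dioxide from a 2,7-dihydrothiepine 1,1-dioxide to a hexa-1,3,5-triene whose middle double bond is cis along the chain.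

Which bonds to sulfur are lost? C4-S8 breaks and C7-S8 breaks in the same step, and S8 departs with its two oxygens as `O=S=O`.

What becomes of the six carbons that S8 held in the ring? C6-C10 drops to a single bond, and C3-C2 drops to a single bond. C4-C6 rises to a double bond, as do C10-C3 and C2-C7. The open chain `[CH2:4]=[CH:6]/[CH:10]=[C:3](\[CH:2]=[CH2:7])c1ccoc1` ends in two methylene ends, C4 and C7, and the furan-bearing C3 is now a carbon of its middle double bond.

Gas phase, electronic energies, barriers from the reactant at its lowest located minimum; the geometries come from B3LYP-D3(BJ)/def2-SVP. Between B3LYP/def2-SVP and B3LYP-D3(BJ)/def2-SVP this step's barrier moves by +1.6 kcal/mol: from 18.5 kcal/mol to 20.1 kcal/mol. For that change the class's median is +1.6 kcal/mol over 109 steps computed alike; eight of ten lie between +0.8 kcal/mol and +1.8 kcal/mol; this step lies inside that span. For a next step of this class computed alike: add the class's median to the barrier at B3LYP/def2-SVP and allow for 0.8 kcal/mol: in eight of ten or more of these steps the sum lay that near the barrier at B3LYP-D3(BJ)/def2-SVP. If nothing is added, this step's barrier at B3LYP/def2-SVP is 1.6 kcal/mol off the one at B3LYP-D3(BJ)/def2-SVP; adding the median gives 20.1 kcal/mol and leaves 0.0 kcal/mol: within the allowance. This step is one of the 109 steps counted. B3LYP-D3(BJ)/def2-SVP puts this step's barrier too low: on the same geometries ωB97M-V/def2-TZVP gives 37.5 kcal/mol.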